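With a para-substituted aryl ring on the anionic carbon and a methyl group on the nitrile carbon, the step as drawn is `COC(=O)c1ccc([C-:5]([CH:1]=[CH2:2])[N+:7]#[C:8]C)cc1>>COC(=O)c1ccc([C:5]2=[CH:1][CH2:2][C:8](C)=[N:7]2)cc1`. The step drawn here, read from left to right, is a 1,5-electrocyclisation of a C-vinyl nitrile ylide. The reactant is neutral overall and carries two formal charges, a negative one on C5 and a positive one on N7. C5 holds three substituents and no hydrogen: the benzene ring, with the ester group para to C5; the vinyl group made up of C1 and C2; and N7. N7 is joined to C5 by a single bond and to C8 by a triple bond, and C8 carries a methyl group and no hydrogen. C1 bears one hydrogen and C2, the vinyl terminus, bears two. Five atoms thus make up an open chain, C2, C1, C5, N7, C8, with C2 and C8 at its two ends; the ester group and the methyl group lie outside this chain. The two ends are the atoms that must join: C8-C2 forms, and it is the one new bond of the step. No bond breaks. C1-C2 drops to a single bond, C5-C1 rises to a double bond and C8-N7 drops to a double bond. The product has lost both formal charges and is a ring of five atoms, in which C2 is a methylene group between C1 and C8. On geometries from B3LYP-D3(BJ)/def2-SVP throughout: electronic energies in the gas phase, with barriers from the reactant at its lowest located minimum. 11.6 kcal/mol at B3LYP-D3(BJ)/def2-SVP, 11.0 kcal/mol at B3LYP-D3(BJ)/def2-TZVP: this step's barrier moves by -0.6 kcal/mol between the two. In its class, 39 steps computed alike, the same change comes to -0.7 kcal/mol in the median and to between -1.1 kcal/mol and -0.5 kcal/mol in eight of ten: this step lies inside that span. A next step of this class computed alike: its barrier at B3LYP-D3(BJ)/def2-SVP plus the class's median, give or take 0.4 kcal/mol, is what to expect at B3LYP-D3(BJ)/def2-TZVP: it held in eight of ten or more of these steps. For this step the sum is 10.9 kcal/mol and the barrier at B3LYP-D3(BJ)/def2-TZVP 11.0 kcal/mol: 0.1 kcal/mol apart, within the allowance; taken as it is, the barrier at B3LYP-D3(BJ)/def2-SVP misses that at B3LYP-D3(BJ)/def2-TZVP by 0.6 kcal/mol; this step is one of the 39 steps counted.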